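`CCC[C:7]1=[C:8](C)[C@@H:2]2CC[C@H:6]1[C:1]2=[O:4]>>CCC[C:7]1=[CH:6]CC[CH:2]=[C:8]1C.[C-:1]#[O+:4]`

`CC(=O)[C:7]1=[C:8](C)[C@@H:2]2CC[C@H:6]1[C:1]2=[O:4]>>CC(=O)[C:7]1=[CH:6]CC[CH:2]=[C:8]1C.[C-:1]#[O+:4]`

Each of the two reactions drawn here, read from left to right, is a cheletropic loss of carbon monoxide from a cyclic ketone to a diene.

Single change between the two structures: the group on C7, a propyl group in the propyl member and an acetyl group in the acetyl member. Everything else in the drawing is the same. Each reactant is a bridged bicyclic ketone. The carbonyl carbon C1, double-bonded to O4, spans the two bridgehead carbons C2 and C6. A second bridge between C2 and C6 is a pair of methylene carbons. The third is C8 and C7, joined by a double bond, and C8 carries a methyl group. C1, C2, C8, C7 and C6 make a five-membered ring. Leave out C1, and C2, C8, C7, C6 and the two methylene carbons make a six-membered ring.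

In both reactions C2-C1 breaks and C6-C1 breaks, and no bond forms between atoms that were apart. C2-C8 rises to a double bond, C7-C6 rises to a double bond, C1-O4 rises to a triple bond, and C8-C7 drops to a single bond. The changed group sits on C7, which keeps all its neighbours. C7 is bonded directly to C6, an atom that loses its bond to C1. The products are carbon monoxide, made of C1 and O4, and a six-membered ring diene with double bonds C2-C8 and C7-C6, carrying the methyl group on C8 and the propyl or acetyl group on C7.

No lower barrier is named where the two lie within 1.0 kcal/mol; both members' barriers are counted from the reactant at its lowest located minimum; the kind of energy and the medium stay the same throughout: electronic energy, in the gas phase; one set of geometries, from B3LYP-D3(BJ)/def2-SVP, serves both levels.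

The propyl member's barrier stands at 37.2 kcal/mol and the acetyl member's at 35.8 kcal/mol at B3LYP-D3(BJ)/def2-SVP; the acetyl member's is the lower by 1.4 kcal/mol.

At B3LYP-D3(BJ)/def2-TZVP, the propyl member has a barrier of 34.1 kcal/mol and the acetyl member one of 32.5 kcal/mol; the gap is 1.6 kcal/mol, and the lower barrier is the acetyl member's.

Set against B3LYP-D3(BJ)/def2-SVP, B3LYP-D3(BJ)/def2-TZVP moves the propyl member's barrier by -3.1 kcal/mol and the acetyl member's by -3.3 kcal/mol; the gap between the two, counted as the acetyl member's barrier less the propyl member's, changes from -1.4 kcal/mol to -1.6 kcal/mol, by 0.2 kcal/mol.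

For the 320 pairs counted in this class, which 264 reactions make up, a barrier's move has a median size of 3.4 kcal/mol, a gap's move one of 0.2 kcal/mol, and eight of ten gaps move by no more than 0.5 kcal/mol; 131 of the pairs have a gap that is called at B3LYP-D3(BJ)/def2-SVP: at B3LYP-D3(BJ)/def2-TZVP the order is kept in 107 of these, turned round in none and too close to call in 24; this pair is among those counted.

If a further pair of this class is in question, the gap at B3LYP-D3(BJ)/def2-TZVP is usually found within 0.5 kcal/mol of the gap at B3LYP-D3(BJ)/def2-SVP; a barrier by itself moves by 3.4 kcal/mol in the median, at least twice as far as a gap (0.2 kcal/mol); these numbers are on the change of level alone, not on how true either level is.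

This pair's own move of the gap, 0.2 kcal/mol, lies within the 0.5 kcal/mol that covers eight cases of ten; the acetyl member has the lower barrier at B3LYP-D3(BJ)/def2-SVP and at B3LYP-D3(BJ)/def2-TZVP alike: the order holds.

How often such an estimate holds was counted on some computed cases of the class; for further cases it may hold less often.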